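`CC(=O)[N-:8][N+:2](C)=[CH2:9].N#C[CH:1]=[CH2:4]`

Two new bonds have to be made in this step: C9-C1 forms and N8-C4 forms. No bond is broken outright. The partners are `CC(=O)[N-:8][N+:2](C)=[CH2:9]`, in which the methylene carbon C9 is drawn with a double bond to the cationic N2 and the anionic N8 bears an acetyl group, and `N#C[CH:1]=[CH2:4]`, whose C1 bears the cyano group while C4 is a methylene end. As drawn, C9-N2 drops to a single bond, and C1-C4 drops to a single bond. The product `CC(=O)[N:8]1[N:2](C)[CH2:9][C@@H:1](C#N)[CH2:4]1` holds a ring of five atoms. The saddle point located for this union has the endo shape.

How high does that saddle point lie, and how far does the answer depend on what is being counted? A convention is needed at this point: unless something else is named, an energy here is an electronic energy at ωB97M-V/def2-TZVP on geometries from B3LYP-D3(BJ)/def2-SVP in the gas phase, and a barrier is counted from the separated molecules. On that footing the calculation finds a barrier of 5.9 kcal/mol in electronic energy above the separated molecules at ωB97M-V/def2-TZVP//B3LYP-D3(BJ)/def2-SVP in the gas phase.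

The kind of energy is varied next. With vibrational zero-point terms included, the same saddle point shows a barrier of 7.6 kcal/mol in electronic energy with zero-point energy above the separated molecules at ωB97M-V/def2-TZVP//B3LYP-D3(BJ)/def2-SVP in the gas phase. The thermal terms yield a barrier of 6.9 kcal/mol in enthalpy above the separated molecules at ωB97M-V/def2-TZVP//B3LYP-D3(BJ)/def2-SVP in the gas phase. The free energy of activation is the difference in free energy between the transition state and the chosen reference state of the reactants, at a stated temperature and standard state. For this case it is obtained as a barrier of 20.6 kcal/mol in free energy (harmonic, 1 atm) above the separated molecules at ωB97M-V/def2-TZVP//B3LYP-D3(BJ)/def2-SVP in the gas phase. As for the size of that change of kind, going from electronic energy to free energy (harmonic, 1 atm) at B3LYP-D3(BJ)/def2-SVP in the gas phase raises the barrier, counted from the separated molecules, by 14.6 kcal/mol. What does another treatment of the low modes give? It gives a barrier of 20.7 kcal/mol in free energy (low modes after Grimme, 1 atm) above the separated molecules at ωB97M-V/def2-TZVP//B3LYP-D3(BJ)/def2-SVP in the gas phase.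

The level of theory is the second variable examined, and with the saddle point and the minima on both sides kept as optimised at B3LYP-D3(BJ)/def2-SVP, the barrier in electronic energy above the separated molecules in the gas phase comes to 0.8 kcal/mol at B3LYP-D3(BJ)/def2-SVP, 2.8 kcal/mol at M06-2X/6-31G(d), 2.6 kcal/mol at PBE0-D3(BJ)/def2-TZVP and 5.9 kcal/mol at ωB97M-V/def2-TZVP. Against the level of the geometry itself, going from B3LYP-D3(BJ)/def2-SVP to M06-2X/6-31G(d)//B3LYP-D3(BJ)/def2-SVP, in electronic energy in the gas phase, raises the barrier, counted from the separated molecules, by 2.0 kcal/mol. Likewise, going from B3LYP-D3(BJ)/def2-SVP to PBE0-D3(BJ)/def2-TZVP//B3LYP-D3(BJ)/def2-SVP, in electronic energy in the gas phase, raises the barrier, counted from the separated molecules, by 1.8 kcal/mol.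

One further variable remains, the standard state, and with it the computed value is a barrier of 18.7 kcal/mol in free energy (harmonic, 1 M) above the separated molecules at ωB97M-V/def2-TZVP//B3LYP-D3(BJ)/def2-SVP in the gas phase.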